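The reactant `N#Cc1ccc([C:2]2=[CH:6][CH2:1][C:5](=O)[O:8][CH2:7]2)cc1` is a six-membered unsaturated lactone that bears a para-cyanophenyl group on its alkene. The carbonyl carbon C5 is bonded to the ring oxygen O8 and to the methylene carbon C1, and O8 is also bonded to the methylene carbon C7. C7 and the alkene carbon C6 are both attached to C2, the carbon that bears the aryl ring, and C6 is bonded to C1. The bonds C1-C5 and C7-O8 break. C1-C6, C2-C7 and O8-C5 each rise to a double bond, and C6-C2 drops to a single bond. The products are `C=CC(=C)c1ccc(C#N)cc1` and `O=C=O`.

The forecaster pictured the step as a cyclic fragmentation, the reverse of a cycloaddition of carbon dioxide to a diene. The forecaster reasoned that two single bonds must break before the new pi system pays them back, so the barrier should carry that cost. Conjugation of the aryl ring at C2 should bring the barrier under that of the parent case. The forecaster reasoned that the step would trade two single bonds for two carbon-carbon pi bonds and the strong second pi bond of carbon dioxide, a mistaken tally, since the C6-C2 pi bond is also lost. On that tally, the conjugated aryl diene and the opened ring should add to the gain, and the products should end up downhill in electronic energy.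

To fix terms, barriers are counted from the reactant at its lowest located minimum; unless something else is named they are given in electronic energy, in the gas phase, at ωB97M-V/def2-TZVP//B3LYP-D3(BJ)/def2-SVP. For this saddle point the calculation gives a barrier in electronic energy above the reactant at its lowest located minimum at ωB97M-V/def2-TZVP//B3LYP-D3(BJ)/def2-SVP in the gas phase that comes to 46.3 kcal/mol. The blind forecast of 37.0 kcal/mol for the barrier in electronic energy above the reactant at its lowest located minimum at ωB97M-V/def2-TZVP//B3LYP-D3(BJ)/def2-SVP in the gas phase was 9.3 kcal/mol too low.

The same saddle point carries further numbers once nuclear motion enters. With the zero-point term included, the computed figure is a barrier in electronic energy with zero-point energy above the reactant at its lowest located minimum at ωB97M-V/def2-TZVP//B3LYP-D3(BJ)/def2-SVP in the gas phase that comes to 43.8 kcal/mol. Passing to enthalpy brings a barrier in enthalpy above the reactant at its lowest located minimum at ωB97M-V/def2-TZVP//B3LYP-D3(BJ)/def2-SVP in the gas phase that comes to 43.8 kcal/mol. The free energy of activation is the difference in Gibbs free energy between the transition state and the reactant, the quantity that enters the rate through transition state theory. With all vibrations harmonic, the calculation arrives at a barrier in free energy (harmonic, 1 atm) above the reactant at its lowest located minimum at ωB97M-V/def2-TZVP//B3LYP-D3(BJ)/def2-SVP in the gas phase that comes to 44.0 kcal/mol. Treating the low modes after Grimme brings a barrier in free energy (low modes after Grimme, 1 atm) above the reactant at its lowest located minimum at ωB97M-V/def2-TZVP//B3LYP-D3(BJ)/def2-SVP in the gas phase that comes to 43.9 kcal/mol. At the other standard state, the harmonic treatment yields a barrier in free energy (harmonic, 1 M) above the reactant at its lowest located minimum at ωB97M-V/def2-TZVP//B3LYP-D3(BJ)/def2-SVP in the gas phase that comes to 44.0 kcal/mol, and the Grimme treatment yields a barrier in free energy (low modes after Grimme, 1 M) above the reactant at its lowest located minimum at ωB97M-V/def2-TZVP//B3LYP-D3(BJ)/def2-SVP in the gas phase that comes to 43.9 kcal/mol.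

Between the two sides of the step, the optimised molecules show a reaction energy of 1.4 kcal/mol in electronic energy between the separate, relaxed molecules of the two sides at ωB97M-V/def2-TZVP//B3LYP-D3(BJ)/def2-SVP in the gas phase. The blind forecast of -8.0 kcal/mol for the reaction energy in electronic energy between the separate, relaxed molecules of the two sides at ωB97M-V/def2-TZVP//B3LYP-D3(BJ)/def2-SVP in the gas phase was 9.4 kcal/mol too low.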